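`CC[N-:9]/[N+:7](C)=[N:5]/C.FC(F)(F)[C:2]#[CH:1]`

An ethyl group on N9, a methyl group on N7, a methyl group on N5, a trifluoromethyl group on C2 and a hydrogen on C1 are what the reacting atoms bear in `CC[N-:9]/[N+:7](C)=[N:5]/C.FC(F)(F)[C:2]#[CH:1]>>CC[N:9]1[N:7](C)[N:5](C)[C:2](C(F)(F)F)=[CH:1]1`. As drawn, from left to right, this step is a 1,3-dipolar cycloaddition of an azimine to an alkyne. Two molecules stand on the left. The azimine is an open chain of three nitrogen atoms, N9, N7 and N5, with a formal negative charge on the terminal N9 and a formal positive charge on the middle N7. The alkyne is a terminal one: C1 is its end carbon, and C2, the inner carbon of the triple bond, is bonded to the carbon of the trifluoromethyl group. One molecule stands on the right, a five-membered ring of three nitrogen atoms and two carbon atoms, with no formal charge on any atom. The new bonds are N5-C2, which ties the end of the chain bearing methyl to the carbon bearing the trifluoromethyl group, and N9-C1, which ties the end bearing ethyl to the carbon bearing hydrogen. No pair of bonded atoms is parted: N5-N7 drops to a single bond, and the triple bond C2-C1 is a double bond in the product. Both levels are run on one set of geometries, from B3LYP-D3(BJ)/def2-SVP; the energies are electronic, in the gas phase; each reaction energy is taken between the separate, relaxed molecules of the two sides. From B3LYP-D3(BJ)/def2-SVP to B3LYP-D3(BJ)/def2-TZVP this step's reaction energy goes from -62.0 kcal/mol to -52.7 kcal/mol: the reaction energy shifts by +9.3 kcal/mol. Among the 413 steps counted for this class, the same change of level shifts the reaction energy by +9.5 kcal/mol in the median, by +7.8 kcal/mol to +11.4 kcal/mol in eight of ten; among those counted, this step lies inside that span. For a further step in this class, the reaction energy at B3LYP-D3(BJ)/def2-TZVP is estimated as the one at B3LYP-D3(BJ)/def2-SVP plus 9.5 kcal/mol, usually to within 1.9 kcal/mol (how far that span reaches from its median); what the margin covers is the shift's spread among the counted steps, not the error of either level. On this step: -62.0 kcal/mol plus 9.5 kcal/mol gives -52.5 kcal/mol; the value computed at B3LYP-D3(BJ)/def2-TZVP is -52.7 kcal/mol; the difference, 0.2 kcal/mol, is inside the margin.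

How often such an estimate holds was counted on some computed cases of the class; for further cases it may hold less often.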